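Let us begin with what the forecaster could see, and what it could not. The forecaster saw the structures, the bonds that change, the level and the medium; it saw no number from the calculation. We put the same drawing on the board: `CCOC(=O)c1cc(C)[n:6][c:3]([N:1]=[N+:2]=[N-:7])c1>>CCOC(=O)c1cc(C)[n:6]2[c:3](c1)[n:1][n:2][n:7]2`. As drawn, from left to right, this step is an azide-tetrazole ring closure. Let us read the atoms off the left side. The azide chain hangs on C3, with N1 attached to the ring, N2 in the middle and N7 at the free end. N6 is the ring nitrogen bonded to C3. The ester group sits on the ring carbon opposite N6, and the methyl group sits on the other carbon next to N6. One bond forms, N6-N7. On the right side of the drawing, a five-membered ring is fused to the six-membered ring of the starting material.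

Now we follow the forecaster's reasoning from those structures. The forecaster reasoned that the lone pair on N6 would attack N7 as the azide bent toward the ring. The forecaster thought the ester group would make N6 a poorer donor and raise the barrier. The forecaster expected the methyl group to offset a little of that. The forecaster judged that the end of the azide would be a good electrophile once bent. Without a polar medium, the closure should be close to thermoneutral, so the transition state should be neither very early nor very late. The forecaster concluded that the transition state would be central. The forecaster expected the N6-N7 distance there to lie between a nonbonded contact and the final single bond. From these points the forecaster guessed one figure for the barrier and one for that distance.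

Now we turn to the calculation and take things one at a time, beginning with the geometry. It locates a transition state with a single imaginary frequency of 269i cm-1. The optimised saddle point has N6-N7 measuring 2.00 Å at the transition state. The forecast of 2.00 Å for N6-N7 turned out exactly right, which counts as a hit. Turning to the closed ring, we read N6-N7 measuring 1.35 Å at the product end of the path.

Next we want the energies, and the convention goes on the board. For all that comes, here the level is ωB97M-V/def2-TZVP//B3LYP-D3(BJ)/def2-SVP in the gas phase, energies are told in electronic energy with zero-point energy and a barrier is measured from the reactant at its lowest located minimum, save where something else is named. The step as a whole comes to a reaction energy of -5.2 kcal/mol at ωB97M-V/def2-TZVP//B3LYP-D3(BJ)/def2-SVP in the gas phase, in electronic energy with zero-point energy, between the reactant and the product, each at its lowest located minimum. At this level, the closure lies further downhill than the forecaster's guess of close to thermoneutral. How high is the climb to the saddle point? Keeping the structures of the saddle point and of the minima on both sides as B3LYP-D3(BJ)/def2-SVP gave them, the barrier in electronic energy with zero-point energy above the reactant at its lowest located minimum in the gas phase is 19.4 kcal/mol at B3LYP-D3(BJ)/def2-SVP, 16.7 kcal/mol at B3LYP-D3(BJ)/6-31G(d), 21.5 kcal/mol at M06-2X/6-311+G(d,p), 20.2 kcal/mol at M06-2X/6-31G(d) and 19.2 kcal/mol at ωB97M-V/def2-TZVP. The blind forecast of 22.0 kcal/mol for the barrier in electronic energy with zero-point energy above the reactant at its lowest located minimum at ωB97M-V/def2-TZVP//B3LYP-D3(BJ)/def2-SVP in the gas phase turned out 2.8 kcal/mol too high.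

What happens when we wrap the molecule in a continuum? We take acetonitrile to start with. At B3LYP-D3(BJ)/def2-SVP, in electronic energy, a conductor-like polarizable continuum model of acetonitrile in place of the gas phase lowers the barrier, counted from the reactant at its lowest located minimum, by 1.1 kcal/mol. With the second model of that solvent, at B3LYP-D3(BJ)/def2-SVP, in electronic energy, the SMD (solvation model based on density) continuum model of acetonitrile in place of the gas phase lowers the barrier, counted from the reactant at its lowest located minimum, by 1.9 kcal/mol. Toluene is the other medium on our list. At B3LYP-D3(BJ)/def2-SVP, in electronic energy, a conductor-like polarizable continuum model of toluene in place of the gas phase moves the barrier, counted from the reactant at its lowest located minimum, by 0.6 kcal/mol: the two values count as about the same. With its second model, at B3LYP-D3(BJ)/def2-SVP, in electronic energy, the SMD (solvation model based on density) continuum model of toluene in place of the gas phase lowers the barrier, counted from the reactant at its lowest located minimum, by 1.3 kcal/mol.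

We come back to the gas-phase saddle point. For this part, bond orders are Wiberg bond orders in the IAO basis and charges are IAO charges, at B3LYP-D3(BJ)/def2-SVP. We look at the two nitrogens that meet. The ring nitrogen goes from a charge of -0.32 e on N6 at the reactant end of the path to a charge of -0.20 e on N6 at the transition state. The azide end goes from a charge of -0.13 e on N7 at the reactant end of the path to a charge of -0.08 e on N7 at the transition state. Along the path the bonds change in one stage. How far have the bonds come by then? The saddle point carries a bond order of 0.43 for N6-N7 at the transition state, along with a bond order of 1.17 for C3-N1 and a bond order of 2.10 for N2-N7. N6-N7 has covered 35% of the way to its product bond order. The blind forecast that the transition state would be central does not hold: the saddle point is early.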